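`C1[CH:7]=[CH:1][CH:8]=[CH:4]1.O=C/[CH:5]=[CH:3]/C(F)(F)F`

One group changes and nothing else. On C3 of the alkene partner I have a trifluoromethyl group in `O=C/[CH:5]=[CH:3]/C(F)(F)F` and a chloro group in `O=C/[CH:5]=[CH:3]/Cl`. The diene `[CH:1]1=[CH:7]C[CH:4]=[CH:8]1` stays the same. The trifluoromethyl group joins C3 through a carbon atom, the chloro group through the chlorine atom itself.

Where does that put the change? Right on a reacting atom. C3 is double-bonded to C5, and C5 carries the formyl group. I read the bonds off the drawing. C4-C3 forms at the substituted carbon, and C7-C5 forms at its neighbour. C1-C8 rises to a double bond. C7-C1, C8-C4 and C5-C3 each drop to a single bond. The methylene carbon of the diene links C7 and C4, so the product is bicyclic. C7, C1, C8, C4, C3 and C5 make up its six-membered ring. I take the endo approach, with the formyl group s-cis to the C5-C3 double bond and the reacting atoms in a ring of six.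

That leaves me three questions. How high is the barrier with each group? What do the two new bonds do at each transition state? Where does each step end?

I start with the barrier, and I fix the convention for it: the level is ωB97M-V/def2-TZVP//B3LYP-D3(BJ)/def2-SVP in the gas phase and the energies are given in electronic energy, unless something else is named; a barrier is counted from the separated molecules. With that settled, from the trifluoromethyl member to the chloro member the barrier in electronic energy above the separated molecules at ωB97M-V/def2-TZVP//B3LYP-D3(BJ)/def2-SVP in the gas phase goes up by 3.5 kcal/mol, from 9.7 kcal/mol to 13.2 kcal/mol.

Now the transition states. The group stands on C3. The bond to ask about next is C4-C3, then C7-C5. Bond orders are Wiberg bond orders in the IAO basis, at B3LYP-D3(BJ)/def2-SVP.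

Which of the two has come further with the trifluoromethyl group? C4-C3 is further along than C7-C5 at the transition state of the trifluoromethyl member. I swap in the chloro group and ask again. C4-C3 is further along than C7-C5 at the transition state of the chloro member.

And how much of the change has each bond made? The two members are about the same in the mean share of their change in bond order that the two forming bonds have made, the share of its change in bond order that C7-C5 has made and the share of its change in bond order that C4-C3 has made, all at the transition state.

Where on the path do the two saddle points stand? The transition state is early in both members.

How evenly do the two new bonds grow? The synchronicity at the transition state of the trifluoromethyl member, 0.71, is larger than that at the transition state of the chloro member, 0.61.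

Now the end of the step, with both products in hand. The reaction energy in electronic energy between the separate, relaxed molecules of the two sides at ωB97M-V/def2-TZVP//B3LYP-D3(BJ)/def2-SVP in the gas phase for the trifluoromethyl member, -33.8 kcal/mol, is lower than that for the chloro member, -30.4 kcal/mol.

I take the barriers once again, straight from the method behind the optimised structures: the barrier in electronic energy above the separated molecules at B3LYP-D3(BJ)/def2-SVP in the gas phase for the chloro member, 7.0 kcal/mol, is higher than that for the trifluoromethyl member, 2.7 kcal/mol.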